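The problem on our board is this. We take the step `C=[C:7](C)/[N:2]=[C:8](/N)[O:5]C>>C=[C:7](C)[O:5]C.N[C:8]#[N:2]`, in which one reactant gives two products, and we ask how high the barrier stands and how long C7-O5, C7-N2 and C8-O5 are at the transition state. The RGD1 data set reports no path followed from this saddle point at a DFT level; it assigned the saddle point to this reaction with a trained classifier. The saddle point and the energies are the set's: electronic energies at B3LYP-D3/TZVP in the gas phase, each side as the set optimised it, each molecule on its own. Ours, at B3LYP-D3(BJ)/def2-SVP on the set's geometries, are the bond orders (Wiberg, IAO basis) and the IAO charges.

We read the structures as drawn. In the reactant, N2 sits between C7 and C8, and C8 also carries an amino group and the methoxy oxygen O5. In the products, O5 is bonded to C7, and C8 and N2 are left as the cyano end of the second molecule. So C7-O5 forms, C7-N2 breaks and C8-O5 breaks. The reacting atoms C7, N2, C8 and O5 make a ring of four at the transition state.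

What would one expect before any number? The forecaster reasoned that a four-membered arrangement should give poor orbital overlap. It reasoned that substitution at an unsaturated carbon should be resisted, so the barrier was expected to be high. The forecaster thought that donation from the amino group on C8 could bring it down somewhat. The forecaster thought that the alkene at C7 could do likewise by taking up the oxygen lone pair. For the geometry, the forecaster argued that the amino group should let the methoxy group leave readily, so C8-O5 was expected to be strongly stretched. C7-N2 was expected to be partly kept while O5 approaches C7, though the forecaster pictured it as clearly lengthened.

Now we turn to the calculation. For the climb it finds an 85.0 kcal/mol barrier above the reactant. On this height, the blind forecast of 80.0 kcal/mol for the barrier lies 5.0 kcal/mol under the calculated value. Between the two sides we have a reaction energy of 19.9 kcal/mol. The way back has a 65.1 kcal/mol reverse barrier above the separate products.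

Next comes the four-membered ring itself. The optimised saddle point shows C7-O5 at 1.74 Å and C7-N2 at 2.05 Å and C8-O5 at 1.59 Å at the transition state. For the bond to nitrogen: the forecast of 1.75 Å for C7-N2 is 0.30 Å shorter than the calculated value. The forecast of 2.00 Å for C8-O5 is 0.41 Å longer than the calculated value. In bond orders, the bond order of C7-N2 at the transition state, 0.37, is smaller than that of C8-O5, 0.62.

In short: a barrier of 85.0 kcal/mol above the reactant at B3LYP-D3/TZVP; C7-O5 at 1.74 Å and C7-N2 at 2.05 Å and C8-O5 at 1.59 Å at the transition state.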